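In the cation `CC(C)[CH2:2][N+:9](C)(C)C` the methylene carbon C2 has two heavy neighbours. One is N9, the quaternary nitrogen, which carries the formal positive charge and three methyl groups. The other is a branched carbon that bears two methyl groups of its own, which places the branching one atom away from C2. The second partner is chloride, `[Cl-:1]`, a bare anion with one negative charge. Written out with its labels, the whole step is `[Cl-:1].CC(C)[CH2:2][N+:9](C)(C)C>>CC(C)[CH2:2][Cl:1].C[N:9](C)C`. As drawn, from left to right, this step is a bimolecular nucleophilic substitution at an onium salt by an anion. Two bonds change: Cl1-C2 forms and C2-N9 breaks. On the right stand `CC(C)[CH2:2][Cl:1]`, with chlorine on C2, and `C[N:9](C)C`, with N9 neutral and still bearing its three methyl groups. The left side holds an anion and a cation, and neither product carries a formal charge.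

What height should the climb have, judging from these structures alone? The forecaster pictured chloride approaching C2 from the side opposite N9. It reasoned that the two methyl groups on the adjacent carbon would weigh on the transition state. It reasoned that the three methyl groups on N9 would add to this burden. The forecaster thought the charge on nitrogen would help as the bond grew longer. It reasoned that a polar continuum should screen much of the attraction between the ions, and it judged chloride a moderate nucleophile. On the energy of the whole step, the forecaster argued that neutralising the charges should pull strongly toward the products. It reasoned that the continuum should favour the ions considerably, and it expected the products to lie below the reactants.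

For the calculation, unless the sentence names something else, read every energy as electronic energy at ωB97M-V/def2-TZVP on geometries from B3LYP-D3(BJ)/ma-def2-SVP (with p functions on hydrogen) in a conductor-like polarizable continuum model of acetonitrile and every barrier as measured from the separated molecules; the geometries were optimised in that medium too. The saddle point of the step stands at a barrier of 32.1 kcal/mol above the separated molecules, in electronic energy at ωB97M-V/def2-TZVP//B3LYP-D3(BJ)/ma-def2-SVP (with p functions on hydrogen) in a conductor-like polarizable continuum model of acetonitrile. On that height, the blind forecast of 28.0 kcal/mol for the barrier in electronic energy above the separated molecules at ωB97M-V/def2-TZVP//B3LYP-D3(BJ)/ma-def2-SVP (with p functions on hydrogen) in a conductor-like polarizable continuum model of acetonitrile turned out 4.1 kcal/mol too low.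

The figure depends on where the count begins. The separated molecules are one zero, and the complex that the two partners form at the reactant end of the path is another. Counted from that complex, the calculation has a barrier of 38.9 kcal/mol above the complex of the two partners, in electronic energy at ωB97M-V/def2-TZVP//B3LYP-D3(BJ)/ma-def2-SVP (with p functions on hydrogen) in a conductor-like polarizable continuum model of acetonitrile.

A second choice is the level of theory. What do the other levels give for this saddle point? With the saddle point and the minima on both sides kept as optimised at B3LYP-D3(BJ)/ma-def2-SVP (with p functions on hydrogen), the barrier in electronic energy above the separated molecules in a conductor-like polarizable continuum model of acetonitrile comes to 32.2 kcal/mol at B3LYP-D3(BJ)/ma-def2-SVP (with p functions on hydrogen), 34.4 kcal/mol at M06-2X/def2-TZVP, 30.7 kcal/mol at PBE0-D3(BJ)/def2-TZVP and 32.1 kcal/mol at ωB97M-V/def2-TZVP.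

The step leads on to the two neutral products. The separate molecules show a reaction energy of 17.0 kcal/mol between the separate, relaxed molecules of the two sides, in electronic energy at ωB97M-V/def2-TZVP//B3LYP-D3(BJ)/ma-def2-SVP (with p functions on hydrogen) in a conductor-like polarizable continuum model of acetonitrile. The blind forecast of -12.0 kcal/mol for the reaction energy in electronic energy between the separate, relaxed molecules of the two sides at ωB97M-V/def2-TZVP//B3LYP-D3(BJ)/ma-def2-SVP (with p functions on hydrogen) in a conductor-like polarizable continuum model of acetonitrile turned out 29.0 kcal/mol too low. The path itself gives a reaction energy of 21.2 kcal/mol between the minima at the two ends of the path, in electronic energy at ωB97M-V/def2-TZVP//B3LYP-D3(BJ)/ma-def2-SVP (with p functions on hydrogen) in a conductor-like polarizable continuum model of acetonitrile. A last figure is a reaction energy of 25.6 kcal/mol between the minima at the two ends of the path, in electronic energy at B3LYP-D3(BJ)/ma-def2-SVP (with p functions on hydrogen) in a conductor-like polarizable continuum model of acetonitrile.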